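`C/[N:3]=[N+:9](\C)[N-:8]C(=O)C(F)(F)F.N#CC[CH:4]=[CH2:7]`

The question is what exchanging the cyclopropyl group on C4 for a cyanomethyl group does to the barrier and the transition state of this ring closure.

Both reactions start from the same partner, `C/[N:3]=[N+:9](\C)[N-:8]C(=O)C(F)(F)F`, a chain of three nitrogens with N3 at one end, N9 in the middle and N8 at the other end, where the trifluoroacetyl group sits. N9 carries the positive formal charge and N8 the negative one. Both reactions take up a terminal alkene through the carbons C4 and C7, and C7 is the methylene end in each. In both, N3-C7 forms and N8-C4 forms in the same step, while N3-N9 drops to a single bond and C7-C4 drops to a single bond. For the cyanomethyl member the whole reaction is `C/[N:3]=[N+:9](\C)[N-:8]C(=O)C(F)(F)F.N#CC[CH:4]=[CH2:7]>>C[N:3]1[N:9](C)[N:8](C(=O)C(F)(F)F)[C@@H:4](CC#N)[CH2:7]1`. At the transition state the reacting atoms form a ring of five atoms, endo in both members.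

The group on C4 is what differs. The cyclopropyl member has the alkene `[CH2:7]=[CH:4]C1CC1`, with a three-membered carbon ring bonded directly to C4, and the cyanomethyl member has `[CH2:7]=[CH:4]CC#N`, with a methylene carrying the cyano group on C4. The change sits directly on C4, an atom of the new bond N8-C4, and one bond away from C7, the atom of the new bond N3-C7. How high is the barrier in each member? What happens at N8-C4, on the changed carbon, and what happens at N3-C7, on the other carbon? Where does each reaction end?

Energies are given in electronic energy at ωB97M-V/def2-TZVP//B3LYP-D3(BJ)/def2-SVP in the gas phase, unless something else is named, and a barrier is counted from the separated molecules. In the calculation, from the cyclopropyl member to the cyanomethyl member the barrier in electronic energy above the separated molecules at ωB97M-V/def2-TZVP//B3LYP-D3(BJ)/def2-SVP in the gas phase goes down by 1.8 kcal/mol, from 11.1 kcal/mol to 9.3 kcal/mol.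

Now the two transition states, bond by bond, beginning with the bond on the changed carbon. At C4 itself, N8-C4 at the transition state of the cyanomethyl member, 2.12 Å, is shorter than that bond at the transition state of the cyclopropyl member, 2.20 Å. The other new bond, N3-C7, stands at the methylene end, and each saddle point sets its two new bonds side by side. N8-C4 at the transition state of the cyclopropyl member, 2.20 Å, is longer than N3-C7, 2.07 Å, and N3-C7 at the transition state of the cyanomethyl member, 2.06 Å, is shorter than N8-C4, 2.12 Å.

How much of the bond change has taken place at these structures? By bond order is meant the Wiberg bond order in the IAO basis, at B3LYP-D3(BJ)/def2-SVP. With that meaning, the two members are about the same in the N3-C7 distance, the mean share of their change in bond order that the two forming bonds have made and the synchronicity, all at the transition state.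

Each reaction ends in a ring of five atoms, `CN1C[C@@H](C2CC2)N(C(=O)C(F)(F)F)N1C` for the cyclopropyl member and `CN1C[C@H](CC#N)N(C(=O)C(F)(F)F)N1C` for the cyanomethyl member. For these closed rings, the reaction energy in electronic energy between the separate, relaxed molecules of the two sides at ωB97M-V/def2-TZVP//B3LYP-D3(BJ)/def2-SVP in the gas phase for the cyclopropyl member, -46.4 kcal/mol, and that for the cyanomethyl member, -47.1 kcal/mol, are about the same.

Turning to the method used for the geometries, the barrier in electronic energy above the separated molecules at B3LYP-D3(BJ)/def2-SVP in the gas phase for the cyanomethyl member, 1.3 kcal/mol, is lower than that for the cyclopropyl member, 4.0 kcal/mol.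

Does the barrier go along with the N8-C4 distance at the transition state here?

In this pair the lower barrier in electronic energy above the separated molecules at ωB97M-V/def2-TZVP//B3LYP-D3(BJ)/def2-SVP in the gas phase goes with the shorter N8-C4 distance at the transition state.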